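Take the drawing first: `C(C)(c1c2NC(=O)[C@@]3(c2ccc1)[C@]1(CCCC1=O)CC[N:3]3C)C.C[CH2:1][Br:8]>>CC(C)c1cccc2c1NC(=O)[C@]21[C@]2(CCCC2=O)CC[N@+:3]1(C)[CH2:1]C.[Br-:8]`. In the substrate, N3 is a ring nitrogen with three carbon neighbours: a methyl group, a ring methylene and a ring carbon that carries no hydrogen and also belongs to the lactam ring. The next ring carbon along also has no hydrogen, and it bears the cyclopentanone ring. In the bromoethane, C1 is a methylene carbon holding a methyl group and Br8. Which bonds change? N3-C1 forms and C1-Br8 breaks. In the products, N3 carries a positive charge and Br8 is a bromide anion.

In kind, the step is an SN2 attack on an alkyl halide by a tertiary amine.

What would you expect from these structures alone? The forecaster reasoned that two neutral molecules give an ion pair here, and that the pair should gain only from its own attraction and the polarizable molecule. The forecaster thought that the two substituted ring carbons should shield one side of N3, and that the methyl group on C1 would add a cost. It thought that the ketone, the lactam and the aromatic ring could offer the departing bromide some help. It expected a barrier set by the balance of these costs and that help. It expected a late transition state, with the carbon-bromine bond stretched well beyond its normal length. It expected the new nitrogen-carbon bond to stay long there, since the groups around N3 should prevent a tighter approach.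

Now the transition state. Two reference lengths help: C1-Br8 at 1.96 Å at the reactant end of the path and N3-C1 at 1.52 Å at the end of the path. Against these, the computed saddle point shows lengths of 1.97 Å for N3-C1 and 2.58 Å for C1-Br8 at the saddle. The guess of 2.08 Å for N3-C1 is 0.11 Å longer than the calculated value. For the partner bond, the forecast of 2.55 Å for C1-Br8 is 0.03 Å shorter than the calculated value.

Which partner gives electrons? Wiberg bond orders and charges are from GFN2-xTB. In the calculation, the substrate has given up charge at the saddle point, and the bromoethane has taken up charge at the transition state. The same structure carries a bond order of 0.39 for N3-C1 at the saddle point and a bond order of 0.48 for C1-Br8.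

How high is the climb? Behind the energies and geometries stands the neural network potential OrbMol v2. Barriers count from the separated molecules, in gas-phase electronic energy, where nothing else is named. You have to clear a 31.2 kcal/mol barrier in this step. On the height, the blind guess of 27.0 kcal/mol for the barrier lies 4.2 kcal/mol under the calculated value. The path began from a single initial conformer. The potential imitates ωB97M-V with def2-TZVPD.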